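In `O=[C:3]=[CH:9]F` the carbon C3 bears a doubly bonded oxygen, and its neighbour C9 bears a fluorine atom and a hydrogen. In `[O:2]=[CH:1]C(F)F` the aldehyde carbon C1 bears a difluoromethyl group and is doubly bonded to O2. Two bonds form, C9-C1 and C3-O2. C9-C3 drops to a single bond, and C1-O2 drops to a single bond. The product `O=C1O[C@H](C(F)F)[C@H]1F` holds a four-membered ring with a carbonyl group in it.

From these structures one would expect the fluorine on C9 to make C3 more open to attack by O2. The difluoromethyl group on C1 should make O2 a weaker attacker, and it should make C1 a better partner for C9. The forecaster reasoned that these effects would roughly offset. The forecaster reasoned that one partner must twist out of plane, and it expected the closing of the ring to add to the cost of the climb. Two sigma bonds in place of two pi bonds should release energy, and the loss of the ketene arrangement should add to that gain, while the four-membered ring should take part of it back. The forecaster concluded that the step would run downhill.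

For what comes next, the level is ωB97M-V/def2-TZVP//B3LYP-D3(BJ)/def2-SVP in the gas phase and the energies are given in electronic energy, unless something else is named; a barrier is counted from the separated molecules. The climb to the saddle point comes out as an 11.3 kcal/mol barrier in electronic energy above the separated molecules at ωB97M-V/def2-TZVP//B3LYP-D3(BJ)/def2-SVP in the gas phase. The blind forecast of 29.0 kcal/mol for the barrier in electronic energy above the separated molecules at ωB97M-V/def2-TZVP//B3LYP-D3(BJ)/def2-SVP in the gas phase was 17.7 kcal/mol too high. Across the whole step the calculation finds a -48.6 kcal/mol reaction energy in electronic energy between the separate, relaxed molecules of the two sides at ωB97M-V/def2-TZVP//B3LYP-D3(BJ)/def2-SVP in the gas phase. The blind forecast of -24.0 kcal/mol for the reaction energy in electronic energy between the separate, relaxed molecules of the two sides at ωB97M-V/def2-TZVP//B3LYP-D3(BJ)/def2-SVP in the gas phase was 24.6 kcal/mol too high.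

A second zero lies at the minimum that the two partners form on approach. From that minimum the same saddle point stands at a 13.1 kcal/mol barrier in electronic energy above the complex of the two partners at ωB97M-V/def2-TZVP//B3LYP-D3(BJ)/def2-SVP in the gas phase. Counted from the complex of the two partners the barrier in electronic energy at B3LYP-D3(BJ)/def2-SVP in the gas phase is 4.1 kcal/mol higher than counted from the separated molecules. Keep basis-set superposition in mind: with a double-zeta basis, partners that sit close use each other's basis functions, so the complex and the saddle point both come out a few kcal/mol too low relative to the separated molecules.

The level of theory is the next thing to vary, with the geometries left as they are. With the saddle point and the minima on both sides kept as optimised at B3LYP-D3(BJ)/def2-SVP, the barrier in electronic energy above the separated molecules in the gas phase comes to 7.1 kcal/mol at B3LYP-D3(BJ)/def2-SVP, 9.6 kcal/mol at B3LYP/6-31G(d), 10.1 kcal/mol at B3LYP-D3(BJ)/def2-TZVP, 9.0 kcal/mol at M06-2X/6-31G(d) and 11.3 kcal/mol at ωB97M-V/def2-TZVP. In electronic energy in the gas phase, the change from B3LYP-D3(BJ)/def2-SVP to B3LYP/6-31G(d)//B3LYP-D3(BJ)/def2-SVP raises the barrier, counted from the separated molecules, by 2.5 kcal/mol. Likewise, in electronic energy in the gas phase, the change from B3LYP-D3(BJ)/def2-SVP to B3LYP-D3(BJ)/def2-TZVP//B3LYP-D3(BJ)/def2-SVP raises the barrier, counted from the separated molecules, by 3.0 kcal/mol, and in electronic energy in the gas phase, the change from B3LYP-D3(BJ)/def2-SVP to M06-2X/6-31G(d)//B3LYP-D3(BJ)/def2-SVP raises the barrier, counted from the separated molecules, by 1.9 kcal/mol.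

Two continuum media come last. Going from the gas phase to a conductor-like polarizable continuum model of acetonitrile at B3LYP-D3(BJ)/def2-SVP, in electronic energy, moves the barrier, counted from the separated molecules, by 0.8 kcal/mol, which counts as about the same, and going from the gas phase to the SMD (solvation model based on density) continuum model of acetonitrile at B3LYP-D3(BJ)/def2-SVP, in electronic energy, moves the barrier, counted from the separated molecules, by 0.0 kcal/mol, which counts as about the same. For the other medium, going from the gas phase to a conductor-like polarizable continuum model of toluene at B3LYP-D3(BJ)/def2-SVP, in electronic energy, moves the barrier, counted from the separated molecules, by 0.5 kcal/mol, which counts as about the same, and going from the gas phase to the SMD (solvation model based on density) continuum model of toluene at B3LYP-D3(BJ)/def2-SVP, in electronic energy, moves the barrier, counted from the separated molecules, by 0.0 kcal/mol, which counts as about the same.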